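In the reaction `[CH2:5]=[CH:6][CH:8]=[CH2:3].O=C(C(F)(F)F)[C:2]1=[CH:1]CCC1>>O=C(C(F)(F)F)[C@@:2]12CCC[C@@H:1]1[CH2:3][CH:8]=[CH:6][CH2:5]2`, the reacting carbon C2 belongs to a five-membered ring and carries a carbonyl group, whose carbon in turn bears a trifluoromethyl group. C1, the other end of the double bond, carries a hydrogen and a ring methylene. The second molecule, `[CH2:5]=[CH:6][CH:8]=[CH2:3]`, offers two methylene ends, C5 and C3, with C6 and C8 between them, and it has no substituent. Two bonds form, C5-C2 and C3-C1, and they close a ring of six atoms, C5, C6, C8, C3, C1 and C2, fused to the five-membered ring. C2-C1 drops to a single bond, C5-C6 and C8-C3 drop to single bonds, and C6-C8 rises to a double bond. The product is `O=C(C(F)(F)F)[C@]12CC=CC[C@H]1CCC2`. The step drawn here, read from left to right, is a Diels-Alder reaction. The group on the reacting carbon of the ring sits under the diene's two inner atoms, and the ring that holds the reacting double bond points away from them. Two questions are open. How high is the barrier of this step, and how far does that number move when the structures stay fixed and only the level of the energy changes? For the discussion of energies, unless something else is named, barriers are counted from the separated molecules and given in electronic energy, in the gas phase, at ωB97M-V/def2-TZVP//B3LYP-D3(BJ)/def2-SVP. For this saddle point the calculation finds a barrier of 15.9 kcal/mol above the separated molecules, in electronic energy at ωB97M-V/def2-TZVP//B3LYP-D3(BJ)/def2-SVP in the gas phase. Now the structures stay as they are and the level of the energy is varied. One set of structures, the saddle point and the minima on both sides as optimised at B3LYP-D3(BJ)/def2-SVP, gives a barrier in electronic energy above the separated molecules in the gas phase of 8.5 kcal/mol at B3LYP-D3(BJ)/def2-SVP, 20.4 kcal/mol at B3LYP/6-31G(d), 12.9 kcal/mol at M06-2X/6-311+G(d,p), 15.3 kcal/mol at M06-2X/def2-TZVP and 15.9 kcal/mol at ωB97M-V/def2-TZVP. A natural reference for comparison is the level that produced the geometries. With B3LYP-D3(BJ)/def2-SVP as the reference, B3LYP/6-31G(d)//B3LYP-D3(BJ)/def2-SVP gives a barrier, counted from the separated molecules, that is 11.9 kcal/mol higher, in electronic energy in the gas phase. Likewise, with B3LYP-D3(BJ)/def2-SVP as the reference, M06-2X/6-311+G(d,p)//B3LYP-D3(BJ)/def2-SVP gives a barrier, counted from the separated molecules, that is 4.4 kcal/mol higher, in electronic energy in the gas phase. Finally, with B3LYP-D3(BJ)/def2-SVP as the reference, M06-2X/def2-TZVP//B3LYP-D3(BJ)/def2-SVP gives a barrier, counted from the separated molecules, that is 6.8 kcal/mol higher, in electronic energy in the gas phase. Where does the step lead, once the saddle point is passed and the new ring is closed? The path shows a reaction energy of -33.6 kcal/mol between the minima at the two ends of the path, in electronic energy at B3LYP-D3(BJ)/def2-SVP in the gas phase. The step has a reaction energy of -37.4 kcal/mol between the minima at the two ends of the path, in electronic energy at ωB97M-V/def2-TZVP//B3LYP-D3(BJ)/def2-SVP in the gas phase.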